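`Cc1ccc([C@@H:1]([CH2:8][CH:9]=[CH2:3])[CH:6]=[CH2:5])cc1>>Cc1ccc(/[CH:1]=[CH:6]/[CH2:5][CH2:3][CH:9]=[CH2:8])cc1`

`c1ccc(O[C@H:1]([CH2:8][CH:9]=[CH2:3])[CH:6]=[CH2:5])cc1>>c1ccc(O/[CH:1]=[CH:6]/[CH2:5][CH2:3][CH:9]=[CH2:8])cc1`

Taken from left to right as drawn, each of the two reactions is a Cope rearrangement.

One group separates the two structures: the 4-methylphenyl member has a 4-methylphenyl group where the phenoxy member has a phenoxy group. On the left-hand side of each reaction, C1 is a saturated carbon bearing that group, a hydrogen, a vinyl arm and an allyl arm. The vinyl arm is C6, double-bonded to the terminal C5; the allyl arm runs from C8 to C9, which is double-bonded to the terminal C3. On the right-hand side stands an open chain: C1 double-bonded to C6, then C5 and C3 as methylene carbons, then C9 double-bonded to the terminal C8. In both members the right-hand side has the new bond C3-C5, and the bond C8-C1 is lost. C1-C6 and C9-C8 rise to double bonds, while C3-C9 and C6-C5 drop to single bonds. The changed group stands directly on C1, an atom whose bonds change, on both sides of each reaction: a ring carbon of the 4-methylphenyl group is bonded to C1 in the one member, the oxygen of the phenoxy group in the other. On the left, C1 is an end of the breaking bond C8-C1; on the right, it is an end of the double bond C1-C6.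

For both members the reaction energy is taken between the reactant and the product, each at its lowest located minimum, right-hand side less left-hand side; reaction energies are ranked with their signs, the more negative being the lower, and not ranked at 1.0 kcal/mol or less apart; reactants and products keep the structures optimised at B3LYP-D3(BJ)/def2-SVP, at whichever level their energy is computed; gas phase and electronic energy are common to the four reaction energies.

The 4-methylphenyl member's reaction energy at B3LYP/def2-SVP amounts to -7.9 kcal/mol, the phenoxy member's to -3.0 kcal/mol; the 4-methylphenyl member's reaction energy is the lower of the two, by 4.9 kcal/mol.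

At B3LYP-D3(BJ)/def2-SVP the 4-methylphenyl member shows a reaction energy of -5.8 kcal/mol, the phenoxy member one of -2.4 kcal/mol, so that the 4-methylphenyl member lies 3.4 kcal/mol lower.

The difference, the phenoxy member's reaction energy less the 4-methylphenyl member's, is what a formal exchange would cost or give: the phenoxy member's reaction forwards together with the 4-methylphenyl member's backwards.

Between B3LYP/def2-SVP and B3LYP-D3(BJ)/def2-SVP the shifts in reaction energy are +2.1 kcal/mol for the 4-methylphenyl member, +0.6 kcal/mol for the phenoxy member; the difference reads +4.9 kcal/mol at B3LYP/def2-SVP and +3.4 kcal/mol at B3LYP-D3(BJ)/def2-SVP and so changes by 1.5 kcal/mol.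

For this class the count runs over 265 pairs, which draw on 208 reactions: this change of level shifts a reaction energy by 1.2 kcal/mol and the difference within a pair by 0.9 kcal/mol, median sizes; in eight pairs out of ten the difference changes by at most 1.6 kcal/mol; of 212 pairs with a lower member at B3LYP/def2-SVP, that member is still the lower at B3LYP-D3(BJ)/def2-SVP in 169, the other one in 2, and the call is too close in 41; this pair was itself counted for the class.

For a pair of the class that was not counted, no correction is applied: the difference at B3LYP/def2-SVP is taken over at B3LYP-D3(BJ)/def2-SVP, and eight times out of ten that misses by 1.6 kcal/mol or less; in 169 of the 212 ranked pairs the lower member stays the same; a difference changes by 0.9 kcal/mol in the median, a reaction energy on its own shifts by 1.2 kcal/mol: more, though not twice as much; what is measured is the change of level, not the error of either level.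

In this pair the difference changes by 1.5 kcal/mol, within the rule's 1.6 kcal/mol; the ranking is the same both times: the 4-methylphenyl member lies lower at B3LYP/def2-SVP and at B3LYP-D3(BJ)/def2-SVP.

How often such an estimate holds was counted on some computed cases of the class; for further cases it may hold less often.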